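A: At the saddle point of this step, on which oxygen does the alcohol proton stand?

B: Show me the structures.

A: Here they are: `CC1(C)Oc2ccc(C#N)cc2[C@@H](OC2=CC(=O)CC2)[C@]1(C)[OH:2].CN(C)c1cc[n+:9]([C:4](C)=O)cc1.CC(C)[C:8](=O)[O-:1]>>CC1(C)Oc2ccc(C#N)cc2[C@@H](OC2=CC(=O)CC2)[C@]1(C)[O:2][C:4](C)=O.CC(C)[C:8](=O)[OH:1].CN(C)c1cc[n:9]cc1`

B: And the name of the step?

A: The step is an acyl transfer from an acyl pyridinium ion to an alcohol, with a carboxylate taking the proton.

B: Which atoms matter on the left?

A: C4 is the acetyl carbon, bonded to N9, the ring nitrogen of the pyridinium, which bears the formal positive charge. A dimethylamino group stands opposite N9 on that ring. O2 is the hydroxyl oxygen of the substrate, and H2 is its proton. The carbon bearing O2 also bears a methyl group, and one neighbour in the ring carries two methyl groups. O1 is a carboxylate oxygen of the isobutyrate, on C8, with the formal negative charge.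

B: Which bonds have to change?

A: At C4, O2-C4 forms and C4-N9 breaks. At H2, O2-H2 breaks and H2-O1 forms.

B: How long are the two breaking bonds in the reactant?

A: The calculation returns C4-N9 of length 1.45 Å at the reactant end and an O2-H2 distance of 1.01 Å at the path's reactant end.

B: And at the saddle point?

A: The optimised structure has O2-C4 measuring 1.92 Å and H2-O1 at 1.05 Å and C4-N9 at 1.53 Å and O2-H2 at 1.47 Å in the transition structure.

B: Note that Wiberg bond orders stem from GFN2-xTB. How much bonding does C4 have to O2 and to N9 there?

A: C4 shows a bond order of 0.38 for O2-C4 in the transition structure and a bond order of 0.82 for C4-N9.

B: And H2: which oxygen?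

A: H2 shows a bond order of 0.66 for H2-O1 and a bond order of 0.17 for O2-H2.

B: What about the carboxylate oxygen's bond to C8?

A: C8-O1 carries a bond order of 1.22 for C8-O1.

B: What do the new bonds look like on the product side?

A: The product has an O2-C4 distance of 1.35 Å in the path's last minimum and an H2-O1 distance of 0.98 Å at the path's product end.

B: How high does the barrier lie, then?

A: Energies and structures stem from OrbMol v2, a neural network potential. The potential aims to copy ωB97M-V with def2-TZVPD. The electronic energies were corrected by a small network trained on like steps at the potential's target DFT level. For what comes next, numbers mean gas-phase electronic energy, counted from the path's first minimum; at the start of the path the molecules form a single complex. The computation finds an activation barrier of 13.8 kcal/mol. The start is one located arrangement of the partners, in one conformer, which need not be the lowest.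

B: And where does the step come out on the product side?

A: It comes out with an energy change of -6.0 kcal/mol, between the path's two minima, with the products still together as one complex. Zero-point energy is left out of the electronic energies, and a hydrogen moves in this step. The path ends with the pyridine off the carbon, and a shallow adduct in between cannot be ruled out at the reference level.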